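`CC(C)(C)[C:9]#[N+:5][CH2-:6].C[C:3]#[C:7]Br`

Let us take this case from the bonds. Two bonds form, C9-C7 and C6-C3. You have the partner `CC(C)(C)[C:9]#[N+:5][CH2-:6]`, in which C9, N5 and C6 stand in a row, with a formal positive charge on N5 and a formal negative one on C6. You also have the alkyne `C[C:3]#[C:7]Br`, which bears a methyl group on C3 and bromine on C7. Joined at both ends, they give `CC(C)(C)[C:9]1=[N:5][CH2:6][C:3](C)=[C:7]1Br`, a five-membered ring as drawn. In it C7-C3 drops to a double bond, and so does C9-N5.

How high is the saddle point between them? And how many correct replies does that question have? Before any value can be quoted you need a convention: energies are given in electronic energy at ωB97M-V/def2-TZVP//B3LYP-D3(BJ)/def2-SVP in the gas phase, unless something else is named, and a barrier is counted from the complex of the two partners. Under that convention the climb comes out as a 13.9 kcal/mol barrier in electronic energy above the complex of the two partners at ωB97M-V/def2-TZVP//B3LYP-D3(BJ)/def2-SVP in the gas phase.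

Now change the kind of energy, one rung at a time. What does zero-point energy do? With it the same saddle point shows a 14.0 kcal/mol barrier in electronic energy with zero-point energy above the complex of the two partners at ωB97M-V/def2-TZVP//B3LYP-D3(BJ)/def2-SVP in the gas phase. Next comes a 13.2 kcal/mol barrier in enthalpy above the complex of the two partners at ωB97M-V/def2-TZVP//B3LYP-D3(BJ)/def2-SVP in the gas phase. The harmonic free energy is the following rung, and here you find a 16.5 kcal/mol barrier in free energy (harmonic, 1 atm) above the complex of the two partners at ωB97M-V/def2-TZVP//B3LYP-D3(BJ)/def2-SVP in the gas phase.

What about the softest vibrations? In the treatment after Grimme, the entropy of each vibration lies between that of a harmonic oscillator and that of a free rotor, closer to the rotor the softer the vibration is, while zero-point energy and enthalpy stay harmonic. Treated this way, the step has a 15.3 kcal/mol barrier in free energy (low modes after Grimme, 1 atm) above the complex of the two partners at ωB97M-V/def2-TZVP//B3LYP-D3(BJ)/def2-SVP in the gas phase. And the standard state? At the other one the calculation returns a 15.3 kcal/mol barrier in free energy (low modes after Grimme, 1 M) above the complex of the two partners at ωB97M-V/def2-TZVP//B3LYP-D3(BJ)/def2-SVP in the gas phase.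

Now hold the geometries fixed and change the level of theory: keeping the structures of the saddle point and of the minima on both sides as B3LYP-D3(BJ)/def2-SVP gave them, the barrier in electronic energy above the complex of the two partners in the gas phase is 12.0 kcal/mol at B3LYP-D3(BJ)/def2-SVP, 12.6 kcal/mol at B3LYP/6-31G(d), 11.4 kcal/mol at B3LYP-D3(BJ)/6-31G(d) and 13.9 kcal/mol at ωB97M-V/def2-TZVP. Against the level of the geometry itself, in electronic energy in the gas phase, the change from B3LYP-D3(BJ)/def2-SVP to B3LYP/6-31G(d)//B3LYP-D3(BJ)/def2-SVP moves the barrier, counted from the complex of the two partners, by 0.6 kcal/mol, which counts as about the same. For the variant with the dispersion term, in electronic energy in the gas phase, the change from B3LYP-D3(BJ)/def2-SVP to B3LYP-D3(BJ)/6-31G(d)//B3LYP-D3(BJ)/def2-SVP moves the barrier, counted from the complex of the two partners, by 0.7 kcal/mol, which counts as about the same.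

Last, the medium. For the polar choice, going from the gas phase to the SMD (solvation model based on density) continuum model of acetonitrile at B3LYP-D3(BJ)/def2-SVP, in electronic energy, moves the barrier, counted from the complex of the two partners, by 0.3 kcal/mol, which counts as about the same. For the other one, going from the gas phase to the SMD (solvation model based on density) continuum model of toluene at B3LYP-D3(BJ)/def2-SVP, in electronic energy, moves the barrier, counted from the complex of the two partners, by 0.1 kcal/mol, which counts as about the same.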